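`N#CC[N:7]=[N+:4]=[N-:3].Fc1ccc([C:5]#[CH:1])cc1`

The bonds change within a ring of five reacting atoms at the saddle point: N7, N4 and N3 of the azide, C1 and C5 of the alkyne. The azide `N#CC[N:7]=[N+:4]=[N-:3]` carries a cyanomethyl group on N7, and N3 is its free end. The alkyne `[CH:1]#[C:5]c1ccc(F)cc1` carries a fluorophenyl group on C5, and C1 bears a hydrogen. As drawn in `N#CC[N:7]=[N+:4]=[N-:3].Fc1ccc([C:5]#[CH:1])cc1>>N#CC[n:7]1[n:4][n:3][cH:1][c:5]1-c1ccc(F)cc1`, N7-C5 forms and N3-C1 forms, and the product `N#CCn1nncc1-c1ccc(F)cc1` is a triazole in which the aryl group and the cyanomethyl group stand on neighbouring ring atoms.

The saddle point and the minima on both sides were optimised at B3LYP-D3(BJ)/def2-SVP in the gas phase; every other level enters as a single point on those structures. Two questions are open for this case. By how much does the barrier differ when these structures are evaluated at each of the other five levels? And what values does the barrier itself take?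

A convention is needed at this point: energies are given in electronic energy at B3LYP-D3(BJ)/def2-SVP in the gas phase, unless something else is named, and a barrier is counted from the separated molecules.

The shifts are taken one family of levels after another, beginning with the relative of the geometry's own level. According to the single points, in electronic energy in the gas phase, the change from B3LYP-D3(BJ)/def2-SVP to B3LYP/6-31G(d)//B3LYP-D3(BJ)/def2-SVP raises the barrier, counted from the separated molecules, by 6.1 kcal/mol. Two levels of the second family are available for this saddle point. With the first of them, in electronic energy in the gas phase, the change from B3LYP-D3(BJ)/def2-SVP to M06-2X/6-31G(d)//B3LYP-D3(BJ)/def2-SVP raises the barrier, counted from the separated molecules, by 4.3 kcal/mol. With the second, in electronic energy in the gas phase, the change from B3LYP-D3(BJ)/def2-SVP to M06-2X/def2-TZVP//B3LYP-D3(BJ)/def2-SVP raises the barrier, counted from the separated molecules, by 9.0 kcal/mol. The third family is again represented by two levels. For the one that shares the basis set of the optimisation, in electronic energy in the gas phase, the change from B3LYP-D3(BJ)/def2-SVP to PBE0-D3(BJ)/def2-SVP//B3LYP-D3(BJ)/def2-SVP moves the barrier, counted from the separated molecules, by 0.0 kcal/mol, which counts as about the same. For its partner, in electronic energy in the gas phase, the change from B3LYP-D3(BJ)/def2-SVP to PBE0-D3(BJ)/def2-TZVP//B3LYP-D3(BJ)/def2-SVP raises the barrier, counted from the separated molecules, by 3.1 kcal/mol.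

What these numbers show is limited to one saddle point and six levels; they carry no statement on which value is the right one. The barriers themselves are set out in the same order of levels: with the saddle point and the minima on both sides kept as optimised at B3LYP-D3(BJ)/def2-SVP, the barrier in electronic energy above the separated molecules in the gas phase comes to 11.8 kcal/mol at B3LYP-D3(BJ)/def2-SVP, 17.9 kcal/mol at B3LYP/6-31G(d), 16.1 kcal/mol at M06-2X/6-31G(d), 20.8 kcal/mol at M06-2X/def2-TZVP, 11.8 kcal/mol at PBE0-D3(BJ)/def2-SVP and 14.9 kcal/mol at PBE0-D3(BJ)/def2-TZVP.

The reaction energies, counted between the relaxed molecules of the two sides, form a separate matter. The level of the geometry yields a -73.7 kcal/mol reaction energy in electronic energy between the separate, relaxed molecules of the two sides at B3LYP-D3(BJ)/def2-SVP in the gas phase. Its relative returns a -67.8 kcal/mol reaction energy in electronic energy between the separate, relaxed molecules of the two sides at B3LYP/6-31G(d)//B3LYP-D3(BJ)/def2-SVP in the gas phase. In the second family the single points give a -78.5 kcal/mol reaction energy in electronic energy between the separate, relaxed molecules of the two sides at M06-2X/6-31G(d)//B3LYP-D3(BJ)/def2-SVP in the gas phase and then a -69.7 kcal/mol reaction energy in electronic energy between the separate, relaxed molecules of the two sides at M06-2X/def2-TZVP//B3LYP-D3(BJ)/def2-SVP in the gas phase. The third family contributes a -82.9 kcal/mol reaction energy in electronic energy between the separate, relaxed molecules of the two sides at PBE0-D3(BJ)/def2-SVP//B3LYP-D3(BJ)/def2-SVP in the gas phase and then a -76.3 kcal/mol reaction energy in electronic energy between the separate, relaxed molecules of the two sides at PBE0-D3(BJ)/def2-TZVP//B3LYP-D3(BJ)/def2-SVP in the gas phase.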